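In the reaction `CN(C)C(=O)c1ccc(-[c:6]2[n:5][n:4][n:1](C)[n:8]2)o1>>CN(C)C(=O)c1ccc([C:6]#[N+:8][N-:1]C)o1.[N:5]#[N:4]`, a methyl group sits on N1 of the tetrazole ring and a furan ring sits on C6, joined through the furan carbon next to the furan oxygen. The step drawn here, read from left to right, is a loss of dinitrogen from a 2,5-disubstituted tetrazole to a nitrile imine. The tetrazole ring has five atoms, one carbon and four nitrogens, and runs from C6 through N5, N4, N1 and N8 back to C6. C6 is the one carbon of that ring, and its substituent is the furan ring. N1 is the one ring nitrogen with a substituent, while N4, N5 and N8 bear none. N8 stands between C6 and N1, and N4 and N5 form the adjacent pair on the other side of the ring. The furan ring carries a dimethylamide group on the carbon at the other side of its oxygen; the carbonyl carbon of that group is bonded to the furan ring, and its nitrogen holds two methyl groups. Two bonds of the tetrazole ring break: C6-N5 and N1-N4. These two bonds flank the pair N4 and N5, so that pair leaves the ring as dinitrogen, `[N:5]#[N:4]`, with N4-N5 drawn as a triple bond. The other product is the open chain `C[N-:1][N+:8]#[C:6]c1ccc(C(=O)N(C)C)o1`. In it, C6-N8 is drawn as a triple bond, N8 bears a positive formal charge, and N1, with its methyl group, bears a negative formal charge and stays bonded to N8. The furan ring and the dimethylamide group are drawn alike on both sides of the arrow. Geometries from B3LYP-D3(BJ)/def2-SVP; on them electronic energies in the gas phase, barriers from the minimum at the reactant end of the path. From B3LYP-D3(BJ)/def2-SVP to ωB97M-V/def2-TZVP this step's barrier goes from 44.0 kcal/mol to 52.0 kcal/mol: by +8.0 kcal/mol. That move has a median of +7.6 kcal/mol in its class (59 steps computed alike) and runs from +7.3 kcal/mol to +8.0 kcal/mol in eight of ten: this step lies at the upper edge of that span. The barrier at B3LYP-D3(BJ)/def2-SVP with the class's median added came within 0.4 kcal/mol of the barrier at ωB97M-V/def2-TZVP in eight of ten or more of these steps: allow for as much on a next step of the class. For this step too the sum came within the allowance: 51.6 kcal/mol, 0.4 kcal/mol from its barrier at ωB97M-V/def2-TZVP; with nothing added the two barriers lie 8.0 kcal/mol apart; this step is itself among the 59 steps counted.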